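Groups at the reacting atoms, read off `C[CH3:1].[H]/N=[C:8](/C)[N:2](C)O>>C[NH:2]O.[H]/N=[C:8](/C)[CH2:1]C`: C1 is a carbon of ethane bearing a methyl group, H1 and two further hydrogens; N2 bears a methyl group and a hydroxyl group; C8 bears a methyl group and a double bond to a nitrogen that carries one hydrogen. A carbon-carbon bond forms, a hydrogen-nitrogen bond forms, a carbon-hydrogen bond breaks and a carbon-nitrogen bond breaks: this pattern the step shares with the other members of its class, steps that start from two molecules, all from a public data set, all recomputed at one level. In the steps of one class the same bonds change and the same ones share an atom; the members have at most 10 non-hydrogen atoms.

Ethane is the plain partner here: its two carbons are equivalent, and H1 is one of its six equivalent hydrogens. The other molecule is an amidine. C8 is the carbon between its two nitrogens, the imine nitrogen and N2. N2 has three bonds to non-hydrogen atoms: one to C8, one to the methyl carbon and one to the hydroxyl oxygen. C1-H1 breaks and N2-C8 breaks in the same step. At the saddle point, the reacting atoms C1, H1, N2 and C8 form a ring of four atoms. C8-C1 forms, giving C8 an ethyl group next to its methyl group and imine nitrogen, and the product is an imine. N2-H1 forms, leaving N2 with a hydrogen, a methyl group and a hydroxyl group, and the product is a hydroxylamine.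

The two barriers told here count from the separated molecules; in this class two molecules meet at the saddle point; all at B3LYP-D3(BJ)/def2-SVP, geometries and harmonic frequencies too, as ideal gases at 298.15 K and 1 atm each. A free energy of activation holds more than the electronic barrier: the changes in zero-point energy and thermal enthalpy, and the entropy change times minus the temperature. In electronic energy the barrier is 80.3 kcal/mol, in free energy 88.6 kcal/mol: this step's correction comes to +8.3 kcal/mol. +11.2 kcal/mol is the entropy term by itself: where two molecules moved and turned freely, one unit does so at the saddle point, and the rest has become vibration. In the 130 steps counted for this class the median correction is +9.7 kcal/mol, four in five from +8.3 kcal/mol to +11.2 kcal/mol; this step's correction lies at the lower end of that range. An estimate for a further step of the class: its electronic barrier and 9.7 kcal/mol on top, give or take 1.5 kcal/mol; at least four counted steps in five bear that out. Checked on this step itself: 90.0 kcal/mol from the rule, 88.6 kcal/mol from the calculation, a distance of 1.4 kcal/mol, inside the margin.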